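The six-membered ring of `COC(=O)[c:4]1[n:2][n:7][cH:3][n:5][n:10]1` is a tetrazine, with four nitrogens and two carbons: C4 carries the methyl ester group, C3 on the opposite side of the ring carries a hydrogen, and each of these carbons has two ring nitrogens as neighbours. In propyne, `C[C:8]#[CH:9]`, the triple bond joins C8, which carries a methyl group, to C9, which carries a hydrogen. The product is `COC(=O)[C@@:4]12[N:2]=[N:7][C@@H:3]([N:5]=[N:10]1)[CH:9]=[C:8]2C`. The step drawn here, read from left to right, is a Diels-Alder reaction of an azine with an alkyne. The new bond C4-C8 joins the ester-bearing carbon to the methyl-bearing alkyne carbon, and the new bond C3-C9 joins the two carbons that each carry a hydrogen. In the former tetrazine ring, C4-N2, C4-N10, N7-C3 and N5-C3 each drop to a single bond, and N2-N7 and N10-N5 each rise to a double bond. C8-C9 drops from a triple to a double bond. New in the product is a bicyclic skeleton with C4 and C3 as bridgeheads, joined by three two-atom bridges: C4 now bears the ester group, C8 and two nitrogens, and C3 bears its hydrogen, C9 and two nitrogens. Measured from the separated molecules, the two barriers share one level, B3LYP-D3(BJ)/def2-SVP in the gas phase, which also gave geometries and harmonic frequencies; in this class two molecules meet at the saddle point. At absolute zero the vibrations still hold energy, the zero-point energy; its change up to the saddle point corrects the electronic barrier. For this step the calculation gives 9.9 kcal/mol in electronic energy and 11.3 kcal/mol with zero-point energy: its correction is +1.4 kcal/mol. Over 182 counted steps of the class: a median correction of +1.1 kcal/mol, +0.8 kcal/mol to +1.5 kcal/mol for four in five; this step's correction lies inside that range. The electronic barrier of a further step, raised by 1.1 kcal/mol, estimates the barrier with zero-point energy; the margin, 0.4 kcal/mol, was enough for at least four in five counted steps. Here: 9.9 kcal/mol plus 1.1 kcal/mol makes 11.0 kcal/mol, against 11.3 kcal/mol computed: 0.3 kcal/mol apart, inside the margin.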